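`O=C1CC[N+:3](=[CH2:9])[N-:7]1.CN(C)C(=O)[C:4]#[CH:1]`

Two bonds have to be made here, C9-C1 and N7-C4, and none has to be broken outright: `O=C1CC[N+:3](=[CH2:9])[N-:7]1.CN(C)C(=O)[C:4]#[CH:1]>>CN(C)C(=O)[C:4]1=[CH:1][CH2:9][N:3]2CCC(=O)[N:7]21`. C9-N3, drawn double on the left, drops to a single bond. C1-C4, drawn triple on the left, is drawn double on the right.

In `O=C1CC[N+:3](=[CH2:9])[N-:7]1` N3 carries a formal positive charge and N7 a formal negative charge, and these two nitrogens are bonded to each other inside the ring. C9 is a methylene end on N3, and N7 also holds the carbonyl carbon of that ring. In `CN(C)C(=O)[C:4]#[CH:1]` C1 carries a hydrogen, and C4 carries the dimethylamide group. The labels pair them off: C9 goes to C1, and N7 goes to C4. The product `CN(C)C(=O)[C:4]1=[CH:1][CH2:9][N:3]2CCC(=O)[N:7]12` carries no formal charge, and the atoms C9, C1, C4, N7 and N3 make up a new ring. N3 and N7 stay bonded to each other on both sides. The carbonyl group of the ring and the dimethylamide group are drawn alike on both sides.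

The step drawn here, read from left to right, is a 1,3-dipolar cycloaddition of an azomethine imine to an alkyne.

Energies now enter the account. Here the level is B3LYP-D3(BJ)/def2-SVP in the gas phase, energies are told in electronic energy and a barrier is measured from the complex of the two partners, save where something else is named. Alongside this, by bond order is meant the Wiberg bond order in the IAO basis. The atoms to watch along the path are C9 and C1, and N7 and C4. In the calculation, at 2% of the stretch of the path in which the bonds change, the electronic energy at B3LYP-D3(BJ)/def2-SVP in the gas phase is 7.0 kcal/mol above the complex of the two partners, with C9-C1 at 2.59 Å (bond order 0.07), N7-C4 at 2.73 Å (0.04).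

Where does the transition state lie? The transition state lies at 31% of the stretch of the path in which the bonds change.

How high does it stand? The calculation gives a 14.1 kcal/mol barrier at B3LYP-D3(BJ)/def2-SVP in the gas phase, in electronic energy, above the complex of the two partners. Beside it stands a 17.5 kcal/mol barrier at ωB97M-V/def2-TZVP//B3LYP-D3(BJ)/def2-SVP in the gas phase, in electronic energy, above the complex of the two partners.

How far have the two forming bonds come at that point? Early or late is judged here by the bond orders: on average the two forming bonds have come 29% of their way at the transition state (early under 40%, late over 60%), which makes it early; the place on the way, in per cent of the stretch, is a second measure.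

Which of the two new bonds has come further there? At the transition state, C9-C1 is further along than N7-C4.

Do C9-C1 and N7-C4 change together or one after the other? Along the path C9-C1 changes before N7-C4. Along the path the bonds change in one stage.

The bonds to read next are again C9-C1 and N7-C4. Next on the path, at 98% of the stretch of the path in which the bonds change, the electronic energy at B3LYP-D3(BJ)/def2-SVP in the gas phase is 27.9 kcal/mol below the complex of the two partners, with C9-C1 at 1.53 Å (bond order 0.99), N7-C4 at 1.51 Å (0.96). The path goes on beyond the point at 98% of that stretch: the energy there is still 17.1 kcal/mol above the minimum at the product end of the path. For the whole step the calculation arrives at a reaction energy of -45.0 kcal/mol at B3LYP-D3(BJ)/def2-SVP in the gas phase, in electronic energy, between the minima at the two ends of the path.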